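`COC(=O)[N-:7]/[N+:1](C)=[N:9]/C.CO[C:6]#[CH:4]`

The first thing the forecaster reasoned on seeing the structures was that the carbamate group on N7 should draw electron density out of the dipole and pull down its empty orbital. The reaction in question is `COC(=O)[N-:7]/[N+:1](C)=[N:9]/C.CO[C:6]#[CH:4]>>COC(=O)[N:7]1[N:1](C)[N:9](C)[C:6](OC)=[CH:4]1`. The step drawn here, read from left to right, is a 1,3-dipolar cycloaddition of an azimine to an alkyne. Partner A is `C/[N:9]=[N+:1](\C)[N-:7]C(=O)OC`, which bears N1, N7 and N9, and partner B is `[CH:4]#[C:6]OC`, which bears C4 and C6. N7 carries the carbamate group, N1 and N9 a methyl group each, and C6 the methoxy group, while C4 is the terminal carbon of the alkyne. Two bonds form, N9-C6 and N7-C4. N9-N1 drops to a single bond, and C6-C4 is drawn as a triple bond on the left and a double bond on the right. The product drawn on the right holds a five-membered ring.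

The forecaster concluded that partner A should act as the electron-accepting partner. The forecaster reasoned that the methoxy group should raise the filled orbital of partner B and concentrate it on C4. The main orbital interaction was therefore expected to run between C4 and N7. N7 was thought to engage C4 more strongly than N9 would engage C6. The forecaster judged C6 to be the electrophilic end of the alkyne and assumed that N9 would be a weak donor beside its cationic neighbour. The bond from N9 to C6 was expected to trail for those reasons. At the transition state, N7-C4 should then be the shorter of the two forming bonds, with N9-C6 still clearly longer. The forecaster judged the height of the barrier from the pairing of an electron-rich alkyne with an electron-poor dipole and expected the binding in the pre-reaction complex to add to it. The forecaster reasoned that closing the ring should release a great deal of energy. That release was expected to push the transition state toward the reactant side, with long forming bonds and each partner near its starting shape. An early transition state would be the result.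

The calculation takes these questions one at a time, starting from the frontier orbitals of the separate partners. What follows is electronic energy with zero-point energy at ωB97M-V/def2-TZVP on geometries from B3LYP-D3(BJ)/def2-SVP in the gas phase wherever nothing else is named, with each barrier counted from the complex of the two partners. The calculation places the HOMO of partner A at -6.5 eV at B3LYP-D3(BJ)/def2-SVP and the LUMO of partner A at -2.0 eV at B3LYP-D3(BJ)/def2-SVP. Beside these stand the HOMO of partner B at -6.6 eV at B3LYP-D3(BJ)/def2-SVP and the LUMO of partner B at 1.3 eV at B3LYP-D3(BJ)/def2-SVP. The gap from the HOMO of partner A to the LUMO of partner B at B3LYP-D3(BJ)/def2-SVP, 7.8 eV, is larger than the gap from the HOMO of partner B to the LUMO of partner A at B3LYP-D3(BJ)/def2-SVP, 4.6 eV.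

The search for the saddle point comes next. The structure found has a single imaginary frequency of 331i cm-1, and the path has a single stage. How long are the two forming bonds at this point? The optimised structure has an N9-C6 distance of 2.14 Å at the transition state. The forecast of 2.50 Å for N9-C6 was 0.36 Å too long. The other new bond shows an N7-C4 distance of 2.20 Å. The forecast of 2.15 Å for N7-C4 was 0.05 Å too short, which counts as a hit. N9-C6 at the transition state, 2.14 Å, is shorter than N7-C4, 2.20 Å. The forecast that N7-C4 would be the shorter of the two does not hold. The motion across the saddle point involves both bonds, and of the stretching of the two forming bonds in the imaginary mode, N9-C6 makes up 59%. In the ring product the same two bonds have reached an N9-C6 distance of 1.39 Å at the product end of the path and an N7-C4 distance of 1.44 Å.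

How high is the saddle point? Crossing it costs a barrier in electronic energy with zero-point energy above the complex of the two partners at ωB97M-V/def2-TZVP//B3LYP-D3(BJ)/def2-SVP in the gas phase that comes to 17.5 kcal/mol. The blind forecast of 15.0 kcal/mol for the barrier in electronic energy with zero-point energy above the complex of the two partners at ωB97M-V/def2-TZVP//B3LYP-D3(BJ)/def2-SVP in the gas phase was 2.5 kcal/mol too low. Beyond the saddle point the path ends at the ring product, with a reaction energy in electronic energy with zero-point energy between the minima at the two ends of the path at ωB97M-V/def2-TZVP//B3LYP-D3(BJ)/def2-SVP in the gas phase that comes to -57.1 kcal/mol.

The last question concerns the electrons shared between the atoms. By bond order is meant the Wiberg bond order in the IAO basis, by charge the IAO charge, at B3LYP-D3(BJ)/def2-SVP. For the two new bonds, the bond order of N9-C6 at the transition state, 0.31, and that of N7-C4, 0.27, are about the same. The two bonds inside the partners show a bond order of 1.37 for N9-N1 at the transition state and a bond order of 2.39 for C6-C4. Counted in bond order, N9-C6 has covered 28% of the way to its product bond order, and N7-C4 has covered 27% of the way to its product bond order. On average the two forming bonds stand at 28% of their change in bond order. At the transition state, N9-C6 and N7-C4 are about equally far along. On the position of the transition state along the path, the blind forecast that the transition state would be early holds: the saddle point is early.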